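What sits at the reacting atoms? In the reactant `CN(C)C(=O)C[C:8](C)([CH3:6])[N+:3](=[O:9])[O-:7]`, C8 bears the nitro group through N3, the methyl carbon C6, a second methyl group and a methylene that leads on to the dimethylamide group. The step as drawn is `CN(C)C(=O)C[C:8](C)([CH3:6])[N+:3](=[O:9])[O-:7]>>CN(C)C(=O)C[C:8](C)=[CH2:6].[N:3](=[O:9])[OH:7]`. As drawn, from left to right, this step is a five-centre loss of nitrous acid from a nitroalkane.

Which hydrogens are at hand? C8 carries none. C6 carries three, and the one named H6 is the one that reacts.

What does the nitro group look like as drawn? N3 has a formal positive charge, O7 is its singly bonded oxygen with a formal negative charge, and O9 is its doubly bonded oxygen.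

Which molecules stand on the product side? The alkene `CN(C)C(=O)C[C:8](C)=[CH2:6]` holds C6 and C8, and nitrous acid `[N:3](=[O:9])[OH:7]` holds N3, O7, O9 and H6. Neither product carries a formal charge on any atom.

Which bonds are gone? C6-H6 breaks, and C8-N3 breaks, which parts the nitro group from the carbon skeleton.

Which bonds are new? H6-O7 forms, and O7 becomes the hydroxyl oxygen of nitrous acid. C6-C8 rises to a double bond, and C6 ends as a methylene end with two hydrogens.

The class is one in which one molecule becomes two; both reaction energies are differences between the separate, relaxed molecules of the two sides, product side less reactant side; the geometries, the harmonic frequencies and the energies all come from one level, B3LYP-D3(BJ)/def2-SVP in the gas phase. A correction of -4.3 kcal/mol leads from this step's reaction energy of 29.6 kcal/mol in electronic energy to 25.3 kcal/mol with zero-point energy. Every vibration keeps some energy even at absolute zero, its zero-point energy, and the correction is the change of that energy; one molecule ends as two, so some vibrations have turned into free motion, and the product side holds less zero-point energy. Class aside, over 8,900 computed steps in which one molecule becomes two, none larger than 27 non-hydrogen atoms, -3.7 kcal/mol is the median correction, and from -5.0 kcal/mol to -2.4 kcal/mol lie four in five; without a class to go by, the rule by the count of molecules gives the estimate: the electronic reaction energy less 3.7 kcal/mol, with a margin of 1.3 kcal/mol. Narrowed to this class (94 counted steps) the median correction is -4.4 kcal/mol and four in five fall between -4.7 kcal/mol and -3.8 kcal/mol; the step told here stands inside that range. To estimate the reaction energy with zero-point energy of a further step of this class, take 4.4 kcal/mol off its electronic reaction energy and allow a margin of 0.6 kcal/mol, and at least four in five of the counted corrections lie that near the median; it is the correction's spread that the margin measures: how accurate the reaction energy is at this level is another matter. Here the rule by the count of molecules yields 25.9 kcal/mol and the calculation 25.3 kcal/mol: a gap of 0.6 kcal/mol, inside that rule's margin of 1.3 kcal/mol. By the class's median, 29.6 kcal/mol less 4.4 kcal/mol, the estimate for this step is 25.2 kcal/mol: a gap of 0.1 kcal/mol to the computed 25.3 kcal/mol, inside the class's margin of 0.6 kcal/mol; the nearer estimate is the class's.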